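`C[Si](C)(C)/[CH:3]=[CH:9]/[CH2:8][B:4](Cl)Cl>>C[Si](C)(C)[C@H:3]([CH:9]=[CH2:8])[B:4](Cl)Cl`

`Fc1cccc(/[CH:3]=[CH:9]/[CH2:8][B:4](Cl)Cl)c1>>Fc1cccc([C@H:3]([CH:9]=[CH2:8])[B:4](Cl)Cl)c1`

The two reactions drawn here belong to one class: read from left to right, each is a 1,3-borotropic shift of an allylboron compound.

In the trimethylsilyl member and the 3-fluorophenyl member alike, the reacting frame is identical: a dichloroboryl group, boron B4 with its two chlorines, is bound to the methylene carbon C8 of an allyl chain built from C8, C9 and C3, and C9 and C3 are joined by a double bond. Boron changes carbon within this chain: B4-C3 forms and B4-C8 breaks. C8-C9 rises to a double bond, and C9-C3 drops to a single bond. The one group that differs stands directly on C3, the carbon that receives boron. In the trimethylsilyl member it is a silicon atom bearing three methyl groups, bound to C3 through silicon; in the 3-fluorophenyl member it is a benzene ring bound to C3 through one ring carbon, with its fluorine at the meta position, further off from the reacting atoms. Each product has C3 as a saturated carbon bearing one hydrogen, the varied group, the dichloroboryl group and a vinyl group made of C9 and the terminal methylene C8, and C3 is drawn as a stereocentre of one configuration.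

Either member's barrier starts from the reactant at its lowest located minimum; all barriers here come from one level, B3LYP-D3(BJ)/def2-SVP, in the gas phase; at 1.0 kcal/mol or less a gap counts as too close to call; each structure is optimised at B3LYP-D3(BJ)/def2-SVP, and the harmonic frequencies are computed on it at the same level; 298.15 K and 1 atm, ideal gas, are the conditions of the free energies. In electronic energy the calculation gives 21.2 kcal/mol for the trimethylsilyl member and 26.1 kcal/mol for the 3-fluorophenyl member: the two lie 4.9 kcal/mol apart, and the trimethylsilyl member has the lower barrier. The trimethylsilyl member's barrier stands at 23.8 kcal/mol and the 3-fluorophenyl member's at 28.3 kcal/mol in free energy; the gap is 4.5 kcal/mol, and the lower barrier is the trimethylsilyl member's. The barriers move by +2.6 kcal/mol for the trimethylsilyl member and by +2.2 kcal/mol for the 3-fluorophenyl member between electronic energy and free energy; the 3-fluorophenyl member's barrier less the trimethylsilyl member's makes a gap of +4.9 kcal/mol before the change and of +4.5 kcal/mol after, a move of 0.4 kcal/mol. Across 90 counted pairs of 91 reactions in this class, by size, the median move is 2.5 kcal/mol for a barrier and 0.6 kcal/mol for a gap, and eight gaps of ten move by 1.0 kcal/mol or less; of the 56 pairs whose gap is called in electronic energy, the order in free energy is the same in 52, the reverse in none and too close to call in 4; this pair is one of those counted. When a further pair of the class is taken up, what the gap is in electronic energy serves as the estimate in free energy, and eight of ten stay within 1.0 kcal/mol of that; a single barrier is another matter: its median move, 2.5 kcal/mol, is at least twice the gap's, 0.6 kcal/mol; how true the harmonic treatment is lies outside these numbers. For this pair the gap's move is 0.4 kcal/mol: within the 1.0 kcal/mol that covers eight cases of ten; the order of the two holds, with the trimethylsilyl member the lower in electronic energy as in free energy.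

How often such an estimate holds was counted on some computed cases of the class; for further cases it may hold less often.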